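On the left of `C[S@:1](=[O:8])[CH2:4]/[CH:6]=[CH:7]/C(F)(F)F>>C[S:1][O:8][C@H:7](C(F)(F)F)[CH:6]=[CH2:4]`, sulfur S1 bears a methyl group and the oxygen O8, and it is bonded to the methylene carbon C4, whose neighbour C6 is joined by a double bond to C7; C7 carries the trifluoromethyl group and one hydrogen. As drawn, from left to right, this step is a [2,3]-sigmatropic rearrangement of an allylic sulfoxide or selenoxide (the Mislow-Evans type). The reactant has a drawn configuration at S1, and its double bond is drawn trans. C7-O8 forms, joining the oxygen to the carbon that bears the trifluoromethyl group. C4-S1 breaks, and C4 becomes a terminal methylene carbon. C6-C4 rises to a double bond, C7-C6 drops to a single bond, and S1-O8 drops to a single bond. At the saddle point the reacting atoms form a ring of five atoms. In the product, S1 has the methyl group and O8 as its two neighbours, and C7 is a stereocentre with a drawn configuration, bearing O8, the trifluoromethyl group, one hydrogen and the vinyl group made up of C6 and C4. As its zero a barrier has the reactant at its lowest located minimum; the barriers told here are electronic energies, all at B3LYP-D3(BJ)/def2-SVP; the geometries are those optimised in the gas phase, and a solvent model enters by single-point energies on them. This step has a barrier of 13.1 kcal/mol in the gas phase and one of 14.6 kcal/mol in a conductor-like polarizable continuum model of toluene, and the shift is +1.5 kcal/mol. Looking at all 157 counted steps of this class, the median of the shifts is +1.5 kcal/mol, and +1.0 kcal/mol to +1.8 kcal/mol is the span of eight in ten; this step belongs to those counted and lies within that span. With a further step of the class in view, the barrier in the conductor-like model of toluene is estimated as the one in the gas phase plus 1.5 kcal/mol; the margin that goes with the estimate is 0.5 kcal/mol, the span's greatest distance from the median; that margin is on the change of medium alone. Put to this step, the rule gives 13.1 kcal/mol plus 1.5 kcal/mol, or 14.6 kcal/mol: to the tenth the barrier computed in the conductor-like model of toluene; had nothing been added, 1.5 kcal/mol would lie between the two. B3LYP-D3(BJ)/def2-SVP puts this step's gas-phase barrier too low: on the same geometries ωB97M-V/def2-TZVP gives 25.9 kcal/mol.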